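`CC[C@@:8]1(c2ccccc2OC)[CH2:7][C:2](=O)[O:6]1`

Look at C7-C2 and C8-O6 in `CC[C@@:8]1(c2ccccc2OC)[CH2:7][C:2](=O)[O:6]1>>CC[C:8](c1ccccc1OC)=[CH2:7].O=[C:2]=[O:6]`: which bonds have to be broken, and which have to be made? The step drawn here, read from left to right, is a loss of carbon dioxide from a beta-lactone ([2+2] cycloreversion to an alkene).

Start on the left. The reactant, `CC[C@@:8]1(c2ccccc2OC)[CH2:7][C:2](=O)[O:6]1`, holds a four-membered ring. You can trace it as C8, C7, C2, O6, and back to C8. What is C2? It is a carbonyl carbon: besides C7 and O6 it carries a doubly bonded oxygen outside the ring. C7 is a methylene carbon with two hydrogens. And C8? Beyond its ring partners it carries an ethyl group and a benzene ring, and that benzene ring has a methoxy group on the carbon next to the point of attachment. C8 is drawn as a stereocentre.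

Now the right side, where you find two molecules. One, `[CH2:7]=[C:8](CC)c1ccccc1OC`, is an alkene: C7 is its methylene end, and C8 is the carbon with the ethyl group and the benzene ring. The other, `O=[C:2]=[O:6]`, is carbon dioxide, with C2 between O6 and the former carbonyl oxygen.

What is gone? C7-C2 breaks, and that parts the methylene carbon from the carbonyl carbon. C8-O6 breaks, and that opens the ring at its oxygen. Does any pair of atoms that stood apart on the left end up bonded on the right? No. C7-C8 rises to a double bond, and O6-C2 rises to a double bond. In the alkene, C8 has three neighbours and is drawn with no stereocentre.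

Each reaction energy is taken between the separate, relaxed molecules of the two sides; one set of geometries, optimised at B3LYP-D3(BJ)/def2-SVP, serves both levels; the energies are electronic, in the gas phase. This step's reaction energy is -9.0 kcal/mol at B3LYP/def2-SVP and -4.6 kcal/mol at B3LYP-D3(BJ)/def2-SVP; the shift is +4.4 kcal/mol. Over 172 counted steps of this class, the median shift is +4.2 kcal/mol, with eight of ten between +3.4 kcal/mol and +4.8 kcal/mol; this step, one of those counted, lies inside that span. On a further step of the class, the reaction energy at B3LYP-D3(BJ)/def2-SVP is estimated as the one at B3LYP/def2-SVP plus 4.2 kcal/mol, give or take 0.8 kcal/mol, that span's farthest reach from its median; what the margin covers is the shift's spread among the counted steps, not the error of either level. Applied to this step, the rule turns -9.0 kcal/mol into -4.8 kcal/mol (plus 4.2 kcal/mol); the value computed at B3LYP-D3(BJ)/def2-SVP is -4.6 kcal/mol, a gap of 0.2 kcal/mol, inside the margin.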